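On seeing the two structures, the forecaster thought of a very reactive dipole and a simple alkyne. The step as drawn is `[CH:2]#[N+:7][CH2-:3].CCCC[C:8]#[CH:6]>>CCCC[C:8]1=[CH:6][CH2:3][N:7]=[CH:2]1`. The step drawn here, read from left to right, is a 1,3-dipolar cycloaddition of a nitrile ylide to an alkyne. Partner A is `[CH:2]#[N+:7][CH2-:3]`, which bears C2, C3 and N7, and partner B is `[CH:6]#[C:8]CCCC`, which bears C6 and C8.

What can be read straight off the drawing? Two bonds form, C2-C8 and C3-C6. The butyl chain stands on C8, while C6 carries a hydrogen. The ring of the product holds five atoms, four carbons and one nitrogen. Everything beyond that has to be reasoned out or computed, and a sceptic wants three things settled: how long the two new contacts are at the transition state, how far the bonds have come there, and how high the barrier stands.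

The forecaster reasoned that the filled orbital of the dipole would donate into the empty orbital of the alkyne. It concluded that C3, the carbanion end, would attack the terminal carbon C6, an open site that should bear the larger coefficient in the empty orbital. It expected C2-C8 to trail, as the contact of the weaker terminus with the substituted carbon. The forecaster pictured a transition state with C3-C6 clearly shorter than C2-C8. The forecaster reasoned that a dipole this reactive and a step this exothermic would place the transition state early, with both forming bonds still long. It judged that the barrier above the complex should be low. Bending the linear ylide should still keep that barrier from being negligible.

Start with the geometry. What separates C2 from C8 at the saddle point? The optimised structure has a C2-C8 distance of 2.45 Å at the transition state. The forecast of 2.75 Å for C2-C8 is 0.30 Å longer than the calculated value. And the other contact, between C3 and C6? The same structure has a C3-C6 distance of 2.43 Å. The forecast of 2.25 Å for C3-C6 is 0.18 Å shorter than the calculated value. Set side by side, C2-C8 at the transition state, 2.45 Å, and C3-C6, 2.43 Å, are about the same. How much distance is still to be covered? At the end of the path the ring has a C2-C8 distance of 1.48 Å at the product end of the path and a C3-C6 distance of 1.50 Å.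

A length is one measure, and a sceptic asks for a second. Charges are IAO charges and bond orders are Wiberg bond orders in the IAO basis, at B3LYP-D3(BJ)/def2-SVP. The two forming bonds carry a bond order of 0.21 for C2-C8 at the transition state and a bond order of 0.23 for C3-C6. Alongside them stand a bond order of 2.64 for C8-C6 and a bond order of 1.47 for N7-C3. How far is that along the whole way from start to finish? C2-C8 has made 19% of its change in bond order, and C3-C6 has made 22% of its change in bond order. The two forming bonds have made 21% of their change in bond order on average. Where does that place the saddle point on the path? The blind forecast that the transition state would be early holds: the transition state is early. How many stages does the path have? The path has a single stage. Has charge crossed between the partners at this point? Partner A has given up 0.08 e of charge at the transition state, and partner B has taken up 0.08 e of charge at the transition state.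

Now the energies. What follows is electronic energy at ωB97M-V/def2-TZVP on geometries from B3LYP-D3(BJ)/def2-SVP in the gas phase, with each barrier counted from the complex of the two partners, wherever nothing else is named. Reaching the shape of the saddle point has a price for each partner. The electronic distortion energy of partner B at B3LYP-D3(BJ)/def2-SVP in the gas phase, 6.9 kcal/mol, is smaller than that of partner A, 10.7 kcal/mol. What do the partners get back for it? Once distorted, they meet with an electronic interaction energy of -10.0 kcal/mol between the two distorted partners at the transition state at B3LYP-D3(BJ)/def2-SVP in the gas phase. Do these three numbers close the account? The 10.7 kcal/mol of electronic energy to distort partner A, the 6.9 kcal/mol of electronic energy to distort partner B and the electronic interaction energy of -10.0 kcal/mol between them add up to the barrier of 7.6 kcal/mol in electronic energy above the separated molecules at B3LYP-D3(BJ)/def2-SVP in the gas phase. How much does the whole step release? The calculation gives a -89.6 kcal/mol reaction energy at ωB97M-V/def2-TZVP//B3LYP-D3(BJ)/def2-SVP in the gas phase, in electronic energy, between the minima at the two ends of the path.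

One question from the start is still open: how high does the barrier stand? Here the calculation arrives at a 13.8 kcal/mol barrier at ωB97M-V/def2-TZVP//B3LYP-D3(BJ)/def2-SVP in the gas phase, in electronic energy, above the complex of the two partners. The blind forecast of 7.0 kcal/mol for the barrier in electronic energy above the complex of the two partners at ωB97M-V/def2-TZVP//B3LYP-D3(BJ)/def2-SVP in the gas phase lies 6.8 kcal/mol under the calculated value.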